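`[CH2:3]=[CH:6][CH:5]=[O:2].CO[C:1]1=[CH:8]CCCC1`

A methoxy group sits on C1, one of the two carbons of the ring double bond. Its partner in that double bond, C8, carries a hydrogen and a ring methylene, and the ring is a six-membered carbocycle. In the other molecule O2 is double-bonded to C5, C5 is joined to C6, and C6 is double-bonded to the methylene end C3. Only hydrogens stand on C3, C6 and C5. As drawn, the step reads `[CH2:3]=[CH:6][CH:5]=[O:2].CO[C:1]1=[CH:8]CCCC1>>CO[C@@:1]12CCCC[C@@H:8]1[CH2:3][CH:6]=[CH:5][O:2]2`.

As drawn, from left to right, this step is a hetero-Diels-Alder reaction of a heterodiene with an alkene. The ring that holds the reacting double bond sits under the diene's two inner atoms, and the group on that ring's reacting carbon points away from them.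

Two bonds form, C3-C8 and O2-C1. C3 and O2 are the two ends of the chain O2, C5, C6, C3, so one new ring closes.

The forecaster reasoned that the methoxy group on C1 would make C8 the nucleophilic end of its double bond. C3 should then be the electrophilic end of the other partner, and these two should meet first. The forecaster expected O2 to approach C1 from a longer distance, and it reasoned that the methoxy group would stabilise C1 during that approach. The forecaster pictured a path in two stages under one transition state: C3-C8 would come first and ring closure through O2-C1 would come next. The forecaster judged the transition state to be central given the carbon-carbon bond formation required. The forecaster judged the height of the barrier from the quaternary ring-fusion carbon in the product and from a starting complex already stabilised.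

Now the calculation. What follows is electronic energy at B3LYP-D3(BJ)/def2-SVP in the gas phase, with each barrier counted from the complex of the two partners, wherever nothing else is named. The bond orders are of Wiberg's kind, in the IAO basis.

The pairs to watch are C3 with C8 and O2 with C1: at 3% of the stretch of the path in which the bonds change, the electronic energy at B3LYP-D3(BJ)/def2-SVP in the gas phase is 6.2 kcal/mol above the complex of the two partners, with C3-C8 at 2.57 Å (bond order 0.09), O2-C1 at 2.68 Å (0.03).

Where does the transition state lie? 37% of the stretch of the path in which the bonds change lies before the transition state. The blind forecast that the transition state would be central does not hold: judged by how far the bond changes have come at the transition state, 33% on average (under 40% early, over 60% late), the transition state is early; the per cent of the stretch says where it lies on the way, which is another measure.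

How high is that transition state? It has a barrier of 18.7 kcal/mol at ωB97M-V/def2-TZVP//B3LYP-D3(BJ)/def2-SVP in the gas phase, in electronic energy, above the complex of the two partners. The path's own figure is a barrier of 14.7 kcal/mol at B3LYP-D3(BJ)/def2-SVP in the gas phase, in electronic energy, above the complex of the two partners. The blind forecast of 19.0 kcal/mol for the barrier in electronic energy above the complex of the two partners at B3LYP-D3(BJ)/def2-SVP in the gas phase was 4.3 kcal/mol too high.

C3 with C8 and O2 with C1 are worth a second look: at 50% of the stretch of the path in which the bonds change, the electronic energy at B3LYP-D3(BJ)/def2-SVP in the gas phase is 10.4 kcal/mol above the complex of the two partners, with C3-C8 at 1.78 Å (bond order 0.77), O2-C1 at 2.29 Å (0.27).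

The point at 50% of that stretch is not the path's end: its energy stands 43.3 kcal/mol above the minimum at the product end of the path. For the step as a whole, the calculation gives a reaction energy of -32.9 kcal/mol at B3LYP-D3(BJ)/def2-SVP in the gas phase, in electronic energy, between the minima at the two ends of the path.

Do C3-C8 and O2-C1 change together or one after the other? The blind forecast that C3-C8 would change before O2-C1 along the path holds: along the path O2-C1 lags behind C3-C8. C3-C8 reaches half of its change at 37% of the stretch of the path in which the bonds change; O2-C1 reaches half of its change at 68% of that stretch.

As for the course of the path, the blind forecast that the path would run in two stages does not hold: the path runs in one stage.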